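The step `COc1ccc([C:7](=[O:4])/[CH:5]=[CH:8]\[O:1][C:2](C)=O)cc1>>COc1ccc(/[C:7]([O:4][C:2](C)=O)=[CH:5]/[CH:8]=[O:1])cc1` has one bond to make and one to break: O4-C2 forms and O1-C2 breaks. C2 is the carbonyl carbon of the acetyl group, and it keeps its methyl group and its own carbonyl oxygen on both sides of the arrow. Its partner is what changes: in `COc1ccc([C:7](=[O:4])/[CH:5]=[CH:8]\[O:1][C:2](C)=O)cc1` C2 is bonded to O1, the oxygen on C8, and in `COc1ccc(/[C:7](=[CH:5]/[CH:8]=[O:1])[O:4][C:2](C)=O)cc1` it is bonded to O4, the oxygen on C7. The acetyl group thus moves from one end of a chain of five atoms, O1, C8, C5, C7 and O4, to the other. As drawn, the C5-C8 double bond of the reactant carries C7 and O1 on the same side. In the product, the C7-C5 double bond carries O4 and C8 on the same side. The chain answers the transfer with a change in each of its four bonds. O4-C7 is the ketone double bond of the reactant, and it drops to a single bond. C5-C8 is the alkene double bond of the reactant, and it drops to a single bond as well. C7-C5 rises to a double bond, and C8-O1 rises to a double bond. One enol ester thereby becomes another: the reactant is an enol acetate at C8 with a ketone at C7, and the product is an enol acetate at C7 with an aldehyde at C8. The methoxyphenyl group stands on C7 in both structures, and none of its bonds changes as drawn. No atom enters or leaves, so the product is an isomer of the reactant. How high is the barrier to this transfer?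

Energies are electronic, at B3LYP-D3(BJ)/def2-SVP; the barrier is counted from the minimum at the reactant end of the path; each number in a solvent rests on single points at the gas-phase geometries and is set against the gas phase; 0.5 kcal/mol or less counts as about the same. The calculation gives this transfer a barrier of 11.8 kcal/mol in the gas phase. For acetonitrile, the conductor-like model raises the barrier by 0.4 kcal/mol; SMD raises it by 0.1 kcal/mol: both count as about the same as in the gas phase. For toluene, the conductor-like model raises the barrier by 0.2 kcal/mol; SMD lowers it by 0.1 kcal/mol: both count as about the same as in the gas phase. In the conductor-like model the barrier comes out about the same in acetonitrile and in toluene: 0.2 kcal/mol apart. By charge is meant the IAO charge. The labelled atoms are the acetyl carbon C2, the oxygens O1 and O4, and the carbons C5, C7 and C8 of the chain; at them O4-C2 forms, O1-C2 breaks, C7-C5 and C8-O1 rise to double bonds, and O4-C7 and C5-C8 drop to single bonds. The labelled atoms bear 0.14 e more charge, whatever its sign, at the transition state than at the reactant end of the path. Of every 100 steps computed alike whose labelled atoms bear over 0.10 e more charge, signs aside, at the transition state, acetonitrile in the conductor-like model lowers the barrier in 62, leaves it about the same in 21 and raises it in 17: this step is one of the 21 with about the same barrier; in SMD acetonitrile leaves this step's barrier about the same.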